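`C[C@@:9]1(C#N)[CH2:7][CH:6]=[N:4]1`

Notes to self: read the drawing before anything else. C9 holds a methyl group and a cyano group, and inside the ring it is bonded to N4 and C7. C7, next to it, is a plain methylene. C6 has one hydrogen and a double bond to N4, and N4 has no substituent. That makes a four-membered ring of C9, C7, C6 and N4 with one double bond in it. C9 is a stereocentre as drawn.

The whole step as drawn: `C[C@@:9]1(C#N)[CH2:7][CH:6]=[N:4]1>>C/[C:9](C#N)=[N:4]\[CH:6]=[CH2:7]`.

Reading the two sides against each other, C7-C9 breaks. C7-C6 rises to a double bond, N4-C9 rises to a double bond, and C6-N4 drops to a single bond. C9 keeps its methyl and cyano groups but is no longer a stereocentre on the right-hand side, and C7 ends up as a terminal methylene.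

The step drawn here, read from left to right, is a four-electron ring opening of a 1-azetine.

For everything below, the bond orders are of Wiberg's kind, in the IAO basis and the charges are IAO charges, at B3LYP-D3(BJ)/def2-SVP.

Open points: how stretched is C7-C9 at the saddle point, how far have the other three ring bonds moved by then, and does charge shift between the two carbons that come apart?

Start with the bond that goes. The calculation has a C7-C9 distance of 1.57 Å at the reactant end of the path and a C7-C9 distance of 2.17 Å at the transition state. In bond-order terms this bond stands at a bond order of 0.53 for C7-C9, and C7-C9 has made 47% of its change in bond order. The other ring bonds show a bond order of 1.33 for C7-C6, a bond order of 1.27 for N4-C9 and a bond order of 1.61 for C6-N4.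

Where does that put the saddle point between the two ends? This is a central transition state, and along the path the bonds change in one stage. The optimised structure there has a single imaginary frequency of 620i cm-1.

On the charge question, the methylene end of the bond appears as C7 with a charge of -0.28 e at the reactant end of the path and C7 with a charge of -0.33 e at the transition state. The other end appears as C9 with a charge of 0.12 e at the reactant end of the path and C9 with a charge of 0.14 e at the transition state.

Now the energy. For the convention: barriers are counted from the reactant at its lowest located minimum; unless something else is named they are given in free energy (harmonic, 1 M), in the gas phase, at ωB97M-V/def2-TZVP//B3LYP-D3(BJ)/def2-SVP. How high is the climb? For this step the calculation finds a barrier in free energy (harmonic, 1 M) above the reactant at its lowest located minimum at ωB97M-V/def2-TZVP//B3LYP-D3(BJ)/def2-SVP in the gas phase that comes to 38.6 kcal/mol. And where does the step end? The two sides are separated by a -4.7 kcal/mol reaction energy in free energy (harmonic, 1 M) between the separate, relaxed molecules of the two sides at ωB97M-V/def2-TZVP//B3LYP-D3(BJ)/def2-SVP in the gas phase.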